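Question: in the step `c1ccc(/[CH:7]=[CH:1]\[CH2:9][N:6]=[N+:8]=[N-:5])cc1>>c1ccc([C@H:7]([N:5]=[N+:8]=[N-:6])[CH:1]=[CH2:9])cc1`, which bonds are made and broken, and how high is the barrier in the calculation?

The bond N5-C7 has to form and the bond N6-C9 has to break. As drawn, from left to right, this step is a [3,3]-sigmatropic shift of an allylic azide (Winstein rearrangement).

In the reactant, C7 carries a phenyl ring and one hydrogen and is joined by the double bond C1-C7 to C1, which carries one hydrogen and is joined by a single bond to the methylene carbon C9. The phenyl ring and C9 stand cis across that double bond. C9 bears the azide group through N6, and the azide group runs from N6 through N8, with a positive formal charge, to the terminal N5, with a negative formal charge. The atoms C7, C1, C9, N6, N8 and N5 make an open chain of six, and the new bond joins its two ends. C9-C1 rises to a double bond and C1-C7 drops to a single bond. In the product, C9 and C1 are a terminal vinyl group on C7, which now bears N5 and is a stereocentre, drawn as one configuration. N6 is now the terminal nitrogen, with the negative formal charge.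

The geometries come from B3LYP-D3(BJ)/def2-SVP; the barriers, electronic energies in the gas phase, count from the reactant at its lowest located minimum. The barrier of this step: 25.7 kcal/mol at B3LYP-D3(BJ)/def2-SVP; 28.1 kcal/mol at ωB97M-V/def2-TZVP; the move, +2.4 kcal/mol. That move has a median of +2.5 kcal/mol in its class (71 steps computed alike) and runs from +2.1 kcal/mol to +3.3 kcal/mol in eight of ten: this step lies inside that span. What carries over to a next step computed alike is the barrier at B3LYP-D3(BJ)/def2-SVP plus the class's median, with an allowance of 0.8 kcal/mol, as an estimate of the barrier at ωB97M-V/def2-TZVP: in the class itself that held for eight of ten or more of the steps. With nothing added this step's barriers at B3LYP-D3(BJ)/def2-SVP and at ωB97M-V/def2-TZVP lie 2.4 kcal/mol apart; the class's median added gives a sum of 28.2 kcal/mol, 0.1 kcal/mol away: within the allowance. This step is one of the 71 steps counted.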